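`[H]/N=[C:6](/[NH2:2])[C:7](C)(N)[C:5]#N`

A: Start with the drawn groups. C6 carries an imine nitrogen and the amino nitrogen N2, and it is bonded to C7. C7 carries a methyl group, a second amino group and the cyano carbon C5.

B: So two neighbouring carbons, each with nitrogen on it. What is the reaction?

A: The step as drawn is `[H]/N=[C:6](/[NH2:2])[C:7](C)(N)[C:5]#N>>C[C:7](N)=[C:6]=N.N#[C:5][NH2:2]`.

B: Read the bonds off for me.

A: N2-C5 forms, while C7-C5 and C6-N2 break. C7-C6 gains double-bond character. N2 and C5 end up in one fragment. C7 and C6 stay in the other, with the imine nitrogen, the methyl group and the second amino group.

B: Which atoms make up the ring at the transition state?

A: The reacting atoms form a ring of four atoms: N2, C6, C7 and C5.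

B: What would somebody expect from this with no calculation at hand?

A: The forecaster judged such a ring to be costly to reach. It reasoned that the amino group on C7 would push its lone pair into that carbon as C7-C5 stretched. It argued that the cyano fragment would then leave with negative character. The forecaster assumed that C6 would accept the new double bond to C7 readily.

B: And the sequence?

A: C7-C5 was expected to stretch first. The cyano fragment should then swing toward N2 and bond to it. The forecaster concluded that C6-N2 would give way last.

B: How many stages does that make?

A: Two stages were expected: a first with C7-C5 cleavage and N2-C5 formation, then a second with C6-N2 rupture past the transition state.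

B: Where should the transition state lie?

A: It should be central, with the cyano group partly detached and partly bonded to N2. The forecaster inferred a barrier figure from the ring and the bond changes.

B: Now the calculation. On what terms do we read it?

A: What follows is electronic energy at B3LYP-D3(BJ)/def2-SVP in the gas phase wherever nothing else is named, with each barrier counted from the minimum at the reactant end of the path. By bond order is meant the Wiberg bond order in the IAO basis.

B: Where do the atoms stand near the start of the stretch?

A: Look at the distance from N2 to C5 and at the two bonds that must break. 2% into the stretch of the path in which the bonds change, the electronic energy at B3LYP-D3(BJ)/def2-SVP in the gas phase stands at 31.5 kcal/mol above the minimum at the reactant end of the path; N2-C5 is 2.15 Å long (bond order 0.08), C7-C5 is 1.57 Å long (0.96), C6-N2 is 1.39 Å long (1.11).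

B: Where is the transition state?

A: The transition state comes at 46% of the stretch of the path in which the bonds change. As to its place, the blind forecast that the transition state would be central holds: judged by how far the bond changes have come, the transition state is central.

B: What does the ring of four atoms look like there?

A: The same three bonds are the ones to read. 46% into the stretch of the path in which the bonds change, the electronic energy at B3LYP-D3(BJ)/def2-SVP in the gas phase stands at 83.5 kcal/mol above the minimum at the reactant end of the path; N2-C5 is 1.47 Å long (bond order 0.88), C7-C5 is 2.15 Å long (0.32), C6-N2 is 1.54 Å long (0.81). N2-C5 and C7-C5 are about equally far along at the transition state, and at the transition state, C6-N2 is less advanced than C7-C5.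

B: How high is that saddle point?

A: The calculation arrives at a barrier in electronic energy above the minimum at the reactant end of the path at B3LYP-D3(BJ)/def2-SVP in the gas phase that comes to 83.5 kcal/mol. Beside it stands a barrier in electronic energy above the minimum at the reactant end of the path at ωB97M-V/def2-TZVP//B3LYP-D3(BJ)/def2-SVP in the gas phase that comes to 87.9 kcal/mol. For the height, the blind forecast of 40.0 kcal/mol for the barrier in electronic energy above the minimum at the reactant end of the path at B3LYP-D3(BJ)/def2-SVP in the gas phase lies 43.5 kcal/mol under the calculated value.

B: Do the bonds change together or one after the other?

A: Take each bond at the midpoint of its change. N2-C5 is half changed at 31% of the stretch of the path in which the bonds change. C7-C5 is half changed at 37% of that stretch. C6-N2 is half changed at 75% of that stretch. Along the path N2-C5 changes before C6-N2, and along the path C7-C5 changes before C6-N2.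

B: What about C7-C5 against N2-C5?

A: The blind forecast that C7-C5 would change before N2-C5 along the path has the numbers leaning against it: they put N2-C5 ahead, though not by enough on every measure for a firm call.

B: And the number of stages?

A: Regarding the profile, the forecast that the path would run in two stages does not hold: the path has a single stage.

B: What is left to read near the close of the stretch?

A: C6-N2 is the bond to read now. 99% into the stretch of the path in which the bonds change, the electronic energy at B3LYP-D3(BJ)/def2-SVP in the gas phase stands at 56.7 kcal/mol above the minimum at the reactant end of the path; N2-C5 is 1.33 Å long (bond order 1.19), C7-C5 is 2.94 Å long (0.00), C6-N2 is 2.10 Å long (0.16). At 99% of that stretch the path is not yet at its end: the energy there lies 24.5 kcal/mol above the minimum at the product end of the path. The step carries a reaction energy in electronic energy between the minima at the two ends of the path at B3LYP-D3(BJ)/def2-SVP in the gas phase that comes to 32.2 kcal/mol.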